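The groups on the reacting atoms can be read from the labelled reaction: `COc1ccc([CH:3]=[N+:9]=[N-:7])cc1.Br[C:6]#[CH:4]>>COc1ccc([C@@H:3]2[N:9]=[N:7][CH:4]=[C:6]2Br)cc1`. As drawn, from left to right, this step is a 1,3-dipolar cycloaddition of a diazo compound to an alkyne. In the diazo compound, C3 carries one hydrogen and a benzene ring with a methoxy group in the para position. C3 is doubly bonded to N9, which bears a formal positive charge, and N9 is doubly bonded to the terminal N7, which bears a formal negative charge. The alkyne has two carbons joined by a triple bond: C6 carries bromine and C4 carries hydrogen. The product is a single molecule with no formal charges, built on a five-membered ring of C3, N9, N7, C4 and C6. Two bonds form, C3-C6 and N7-C4, and no atom leaves either partner. C3-N9 drops to a single bond, and C6-C4 drops to a double bond. The new ring has bromine on C6, the ring carbon next to C3, and hydrogen on C4, the ring carbon next to N7. C3 is a saturated stereocentre in the product, bonded to hydrogen, the methoxy-substituted benzene ring, N9 and C6, with its configuration as drawn. The two levels differ in how the energy is computed, not in the structures: the geometries are those of B3LYP-D3(BJ)/def2-SVP; by reaction energy is meant the difference between the separate, relaxed molecules of the two sides; the energies are electronic, in the gas phase. For this step the calculation gives a reaction energy of -52.5 kcal/mol at M06-2X/def2-TZVP and of -58.6 kcal/mol at ωB97M-V/def2-TZVP, a shift of -6.1 kcal/mol. Within the class, over 479 counted steps, the shift has its median at -5.3 kcal/mol; -6.2 kcal/mol to -4.4 kcal/mol holds eight of ten; among those counted, this step lies inside that span. For a further step of this class, the class's rule gives that step's reaction energy at ωB97M-V/def2-TZVP as the one at M06-2X/def2-TZVP less 5.3 kcal/mol, usually to within 0.9 kcal/mol, as far as that span reaches from the median; the margin tells how well the one level can stand in for the other in this class, not how accurate either is. On this step: -52.5 kcal/mol less 5.3 kcal/mol gives -57.8 kcal/mol; at ωB97M-V/def2-TZVP the calculation gives -58.6 kcal/mol; the difference, 0.8 kcal/mol, is inside the margin.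

How often such an estimate holds was counted on some computed cases of the class; for further cases it may hold less often.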